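The forecaster saw two drawn structures, the list of bonds that change, and the method that would be applied; it saw no geometry, no energy and no bond order. The reactant is `C/[C:8](N)=[N:5]\[CH:4]1C[CH:9]1C`. An amidine carbon C8, carrying a methyl and an amino group, is double-bonded to N5, and N5 is attached to C4 of a three-membered carbon ring whose other labelled member, C9, carries a methyl group. The product is `C[C:8]1(N)[N:5]2[CH:4]1C[CH:9]2C`. In it a three-membered ring of C8, N5 and C4 shares its edge between N5 and C4 with a four-membered ring made of N5, C4, the methylene carbon and C9. Getting from one drawing to the other requires that C4-C8 forms, that C9-N5 forms, and that C4-C9 breaks, while C8-N5 drops to a single bond.

From the fused pair of small rings the forecaster reasoned that the product would lie much above the reactant in energy. It reasoned that a transition state leading to such a product should look like the product, so that it should come late on the path. The two new bonds were therefore expected to be fairly short already at the saddle point. The forecaster pictured C8 closing onto C4 as the ring bond stretched, while N5 would capture the migrating C9. The forecaster judged the orbital arrangement for shifting a saturated carbon across the carbon-nitrogen double bond to be poor. The barrier was expected to be large for that reason and for the energy that the product would store.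

The geometry comes before any energy. The optimised saddle point, in which the reacting atoms form a ring of four, has a single imaginary frequency of 473i cm-1. Of the two new bonds, the carbon-carbon one is taken up at once: the calculation places C4-C8 at 1.53 Å at the transition state, to be set beside C4-C8 at 1.48 Å at the product end of the path. The blind forecast of 1.95 Å for C4-C8 at the transition state came out 0.42 Å too long. The carbon-nitrogen contact is a different matter, with C9-N5 at 2.18 Å and C9-N5 at 1.51 Å at the product end of the path. On this distance, the blind forecast of 2.05 Å for C9-N5 at the transition state came out 0.13 Å too short, which counts as a hit. The bond that opens is found as C4-C9 at 1.78 Å, against C4-C9 at 1.52 Å at the reactant end of the path.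

Lengths alone do not say how far each bond has come, and bond orders are the tool for that question; the bond orders are of Wiberg's kind, in the IAO basis and the charges are IAO charges, at B3LYP-D3(BJ)/def2-SVP. The computed structure has C4-C8 with a bond order of 0.81 at the transition state and C9-N5 with a bond order of 0.25. Expressed as progress, C4-C8 stands at 84% of its change in bond order, whereas C9-N5 stands at 25% of its change in bond order. For the ring bond, C4-C9 stands at 46% of its change in bond order. The former double bond appears as C8-N5 with a bond order of 1.15. The motion along the imaginary mode is distributed differently: C9-N5 makes up 55% of the stretching of the three forming and breaking bonds in the imaginary mode, and C4-C8 makes up 10% of the stretching of the three forming and breaking bonds in the imaginary mode. As for the sequence, along the path C9-N5 lags behind C4-C8, and the path runs in one stage. Averaging over the set, the three forming and breaking bonds have made 52% of their change in bond order on average at the transition state. Where the saddle point stands on the path: the blind forecast that the transition state would be late does not hold: the transition state is central.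

Charges on the migrating carbon and on the nitrogen that receives it can be followed from the starting minimum. The analysis assigns C9 with a charge of -0.11 e at the reactant end of the path and C9 with a charge of 0.06 e at the transition state. Nitrogen appears as N5 with a charge of -0.37 e at the reactant end of the path and N5 with a charge of -0.53 e at the transition state.

The energies remain. A convention is needed here: what follows is electronic energy at ωB97M-V/def2-TZVP on geometries from B3LYP-D3(BJ)/def2-SVP in the gas phase wherever nothing else is named, with each barrier counted from the minimum at the reactant end of the path. Between the two minima the calculation finds a reaction energy of 23.3 kcal/mol in electronic energy between the minima at the two ends of the path at ωB97M-V/def2-TZVP//B3LYP-D3(BJ)/def2-SVP in the gas phase. Two other functionals were applied to the same geometries, yielding a barrier in electronic energy above the minimum at the reactant end of the path at B3LYP-D3(BJ)/def2-SVP in the gas phase that comes to 87.2 kcal/mol, and in turn a barrier in electronic energy above the minimum at the reactant end of the path at M06-2X/def2-TZVP//B3LYP-D3(BJ)/def2-SVP in the gas phase that comes to 82.3 kcal/mol. The reference treatment gives a barrier in electronic energy above the minimum at the reactant end of the path at ωB97M-V/def2-TZVP//B3LYP-D3(BJ)/def2-SVP in the gas phase that comes to 82.1 kcal/mol. The blind forecast of 52.0 kcal/mol for the barrier in electronic energy above the minimum at the reactant end of the path at ωB97M-V/def2-TZVP//B3LYP-D3(BJ)/def2-SVP in the gas phase came out 30.1 kcal/mol too low.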